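Question: what barriers do the four cycloaddition paths open to a methoxyfuran and an oxazole aldehyde have, and which quantities go with those barriers?

In `CO[c:7]1o[cH:2][cH:9][cH:5]1` the methoxy group sits on C7, a ring carbon bonded to the ring oxygen and to C5, while C2, on the other side of the ring oxygen, carries a hydrogen and is bonded to C9. In `c1coc([CH:3]=[O:4])n1` the carbonyl carbon C3 carries a hydrogen and the oxazole ring, attached at the ring carbon between oxygen and nitrogen, and O4 is the carbonyl oxygen. The diene ends of the furan are C7 and C2, the ends of the carbonyl group are C3 and O4, and there are two ways to join them.

The meta paths form C2-C3 and C7-O4, as drawn here for the exo case: `CO[c:7]1o[cH:2][cH:9][cH:5]1.c1coc([CH:3]=[O:4])n1>>CO[C@:7]12O[C@H:2]([CH:9]=[CH:5]1)[C@@H:3](c1ncco1)[O:4]2`. The ortho paths form C7-C3 and C2-O4, as drawn here for the endo case: `CO[c:7]1o[cH:2][cH:9][cH:5]1.c1coc([CH:3]=[O:4])n1>>CO[C@:7]12O[C@H:2]([CH:9]=[CH:5]1)[O:4][C@@H:3]2c1ncco1`. Each of these two pairings has an exo and an endo path, which form the same bonds and go by those names. On all four paths C3-O4 drops to a single bond, C2-C9 and C5-C7 drop to single bonds, and C9-C5 rises to a double bond.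

From the structures one would expect the methoxy group to push electron density towards C2. That should make C2 the most nucleophilic carbon of the furan and leave C7 best able to carry positive charge. The forecaster assumed that C3 was the electrophilic end of the carbonyl group and O4 its nucleophilic end. The forecaster reasoned that the meta pairing would join these ends naturally. The ortho pairing should send C3 onto C7 against that polarisation; both ortho paths should have barriers above both meta paths. Within each pairing the forecaster expected the endo path below the exo path. The flat oxazole ring should lie over the furan in the endo arrangement and find attractive contact there; the exo arrangement should forgo that contact.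

What follows is electronic energy at ωB97M-V/def2-TZVP on geometries from B3LYP-D3(BJ)/def2-SVP in the gas phase, with each barrier counted from the separated molecules, wherever nothing else is named. The blind forecast that the barriers would rise in the order the endo meta path, the exo meta path, the endo ortho path and the exo ortho path holds as far as the calculation tells them apart: in rising order of the barrier in electronic energy above the separated molecules at ωB97M-V/def2-TZVP//B3LYP-D3(BJ)/def2-SVP in the gas phase: the endo meta path, 11.6 kcal/mol, and the exo meta path, 12.2 kcal/mol, about the same; the endo ortho path, 20.7 kcal/mol; the exo ortho path, 22.4 kcal/mol.

Within the meta pair, the barrier in electronic energy above the separated molecules at ωB97M-V/def2-TZVP//B3LYP-D3(BJ)/def2-SVP in the gas phase of the endo meta path and that of the exo meta path lie 0.6 kcal/mol apart, which counts as about the same. On these two, the endo meta path and the exo meta path lie too close to name a winner. Across the two pairings, the barrier in electronic energy above the separated molecules at ωB97M-V/def2-TZVP//B3LYP-D3(BJ)/def2-SVP in the gas phase of the endo meta path lies 9.1 kcal/mol below that of the endo ortho path. Beside the exo ortho path, the barrier in electronic energy above the separated molecules at ωB97M-V/def2-TZVP//B3LYP-D3(BJ)/def2-SVP in the gas phase of the endo meta path lies 10.8 kcal/mol below that of the exo ortho path.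

By bond order is meant the Wiberg bond order in the IAO basis, by charge the IAO charge, at B3LYP-D3(BJ)/def2-SVP. How far have the new bonds come at the transition states, where the reacting atoms form a ring of six atoms? The transition state is central in all four paths. On the exo meta path, C2-C3 has covered 65% of the way to its product bond order at the transition state of the exo meta path, and C7-O4 has covered 33% of the way to its product bond order. At the transition state of the exo meta path, C2-C3 is further along than C7-O4. Next, C2-C3 has covered 67% of the way to its product bond order at the transition state of the endo meta path, and C7-O4 has covered 33% of the way to its product bond order. At the transition state of the endo meta path, C7-O4 is less advanced than C2-C3. The ortho pairing comes next, where C7-C3 has covered 54% of the way to its product bond order at the transition state of the exo ortho path, and C2-O4 has covered 56% of the way to its product bond order. C2-O4 and C7-C3 are about equally far along at the transition state of the exo ortho path. For the endo ortho path, C7-C3 has covered 57% of the way to its product bond order at the transition state of the endo ortho path, and C2-O4 has covered 49% of the way to its product bond order.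

What of the charges on the carbonyl atoms? In rising order of the charge on O4 at the transition state: the endo meta path, -0.54 e, and the exo meta path, -0.53 e, about the same; the endo ortho path, -0.45 e, and the exo ortho path, -0.43 e, about the same. At the other carbonyl atom the calculation has a charge of 0.11 e on C3 at the transition state of the exo meta path and a charge of 0.11 e on C3 at the transition state of the endo meta path. The ortho pairing shows a charge of 0.07 e on C3 at the transition state of the endo ortho path and a charge of 0.05 e on C3 at the transition state of the exo ortho path. Does the charge on C3 go along with the barrier here?

Among the four paths, in every pair that differs in both, the lower barrier in electronic energy above the separated molecules at ωB97M-V/def2-TZVP//B3LYP-D3(BJ)/def2-SVP in the gas phase goes with the more positive charge on C3 at the transition state; in one further pair the barrier differs though that charge does not.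

Now the reaction energies. In the calculation, in rising order of the reaction energy in electronic energy between the separate, relaxed molecules of the two sides at ωB97M-V/def2-TZVP//B3LYP-D3(BJ)/def2-SVP in the gas phase: the exo meta path, -7.0 kcal/mol, and the endo meta path, -6.6 kcal/mol, about the same; the exo ortho path, -1.6 kcal/mol, and the endo ortho path, -1.4 kcal/mol, about the same. Does the reaction energy go along with the barrier here?

Among the four paths, in every pair that differs in both, the lower barrier in electronic energy above the separated molecules at ωB97M-V/def2-TZVP//B3LYP-D3(BJ)/def2-SVP in the gas phase goes with the lower reaction energy between the separate, relaxed molecules of the two sides; in one further pair the barrier differs though the reaction energy does not.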